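`C/[CH:5]=[CH:6]/[CH:8]=[CH2:2].CN(C)C(=O)[CH:7]=[CH2:3]>>CN(C)C(=O)[C@@H:7]1[C@H:5](C)[CH:6]=[CH:8][CH2:2][CH2:3]1`

`CS/[CH:5]=[CH:6]/[CH:8]=[CH2:2].CN(C)C(=O)[CH:7]=[CH2:3]>>CS[C@@H:5]1[CH:6]=[CH:8][CH2:2][CH2:3][C@@H:7]1C(=O)N(C)C`

Each of the two reactions drawn here, read from left to right, is a Diels-Alder reaction.

The single change between the two structures is the group on C5 of the diene: a methyl group, bound through carbon, in the methyl member, and a methylthio group, bound through sulfur, in the methylthio member. Everything else is common to both reactions. Each diene is an open chain of four carbons, C5, C6, C8 and C2, with the double bonds C6-C5 and C2-C8 joined by the single bond C8-C6; C2 is a methylene end. The partner is the dimethylamide of acrylic acid: its double bond C3-C7 has a methylene end at C3, and C7 carries the dimethylamide group through the carbonyl carbon. Two new bonds form, C2-C3 and C5-C7. C6-C5, C2-C8 and C3-C7 each drop to a single bond, C8-C6 rises to a double bond, and no bond breaks outright. The changed group stands directly on C5, an atom that gains a bond. Each product is a cyclohexene, a ring of six carbons whose one double bond is C8-C6, and in it the carbon with the changed group is bonded to the carbon with the dimethylamide group.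

The barriers are given in electronic energy, all of them at B3LYP-D3(BJ)/def2-SVP; at 1.0 kcal/mol or less a gap counts as too close to call; the two barriers have the same kind of zero: the separated molecules; the energies in both media rest on the geometries optimised in the gas phase.

In the gas phase, the methyl member has a barrier of 9.7 kcal/mol and the methylthio member one of 5.3 kcal/mol: the two lie 4.4 kcal/mol apart, and the methylthio member has the lower barrier.

The barriers in a conductor-like polarizable continuum model of acetonitrile are 10.9 kcal/mol for the methyl member and 7.2 kcal/mol for the methylthio member; the methylthio member's is the lower by 3.7 kcal/mol.

From the gas phase to the conductor-like model of acetonitrile the methyl member's barrier moves by +1.2 kcal/mol and the methylthio member's by +1.9 kcal/mol; the gap, the methylthio member's barrier less the methyl member's, goes from -4.4 kcal/mol to -3.7 kcal/mol: a move of 0.7 kcal/mol.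

Taking the counted pairs of the class together, 3,459 pairs of 3,704 reactions, by size, the median move is 0.8 kcal/mol for a barrier and 0.4 kcal/mol for a gap, and eight gaps of ten move by 1.0 kcal/mol or less; the order that is called in the gas phase, in 2,014 pairs, stands in the conductor-like model of acetonitrile in 1,714, is turned round in 3 and is too close to call in 297; this pair is one of those counted.

If a further pair of this class is in question, the gap in the conductor-like model of acetonitrile is estimated as the gap in the gas phase, plus or minus 1.0 kcal/mol in eight cases of ten; a barrier by itself moves by 0.8 kcal/mol in the median, at least twice as far as a gap (0.4 kcal/mol); the 1.0 kcal/mol comes from the spread of the gaps' moves and says nothing of the error of the continuum model.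

For this pair the gap's move is 0.7 kcal/mol: within the 1.0 kcal/mol that covers eight cases of ten; the order of the two holds, with the methylthio member the lower in the gas phase as in the conductor-like model of acetonitrile.

How often such an estimate holds was counted on some computed cases of the class; for further cases it may hold less often.

The gas-phase barriers are better taken from ωB97M-V/def2-TZVP, which on the same geometries gives 16.9 kcal/mol for the methyl member and 13.3 kcal/mol for the methylthio member.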